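`C/[N+:5]([CH2-:8])=[CH:9]\C#N.C1CC1[C:1]#[CH:2]`

What changes in this cycloaddition when the group on C1 of the alkyne is a trifluoromethyl group in place of a cyclopropyl group?

Two new bonds have to form, C9-C2 and C8-C1, and they join `[CH2-:8]/[N+:5](C)=[CH:9]/C#N` to the alkyne. C2-C1 drops to a double bond, and N5-C9 drops to a single bond. In the drawn product, `C[N:5]1[CH2:8][C:1](C2CC2)=[CH:2][C@@H:9]1C#N`, the two partners have closed a five-membered ring.

Your two reactions share all of this. They differ in one place: the alkyne `[CH:2]#[C:1]C1CC1` carries a cyclopropyl group on C1, and the alkyne `[CH:2]#[C:1]C(F)(F)F` carries a trifluoromethyl group there. C1 is itself an atom that gains a bond: the change sits directly on a reacting atom.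

Several questions are open, then. How high is the barrier in each member? How long are the two new bonds at each transition state? Where does each reaction end? And what charge sits on the carbons of the alkyne?

Let us take the barrier, and fix the terms for it: the level is ωB97M-V/def2-TZVP//B3LYP-D3(BJ)/def2-SVP in the gas phase and the energies are given in electronic energy, unless something else is named; a barrier is counted from the separated molecules. For your two alkynes, going from the trifluoromethyl member to the cyclopropyl member raises the barrier in electronic energy above the separated molecules at ωB97M-V/def2-TZVP//B3LYP-D3(BJ)/def2-SVP in the gas phase by 6.9 kcal/mol, from -3.3 kcal/mol to 3.6 kcal/mol.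

Next come the transition states, and for these we need one convention: by bond order is meant the Wiberg bond order in the IAO basis, by charge the IAO charge, at B3LYP-D3(BJ)/def2-SVP. The changed group stands on C1. The new bond at C1 is C8-C1, and we look at that bond now. In the calculation, C8-C1 at the transition state of the trifluoromethyl member, 2.47 Å, is longer than that bond at the transition state of the cyclopropyl member, 2.36 Å. Then comes C9-C2, the new bond at the neighbouring alkyne carbon. Here, in the optimised structures, C9-C2 at the transition state of the cyclopropyl member, 2.44 Å, is shorter than that bond at the transition state of the trifluoromethyl member, 2.53 Å.

How evenly do the two bonds come along within each member? C9-C2 and C8-C1 are about equally far along at the transition state of the trifluoromethyl member, and C8-C1 and C9-C2 are about equally far along at the transition state of the cyclopropyl member. As for the position along the path, the transition state is early in both members.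

Where does each reaction end? For the finished ring, the reaction energy in electronic energy between the separate, relaxed molecules of the two sides at ωB97M-V/def2-TZVP//B3LYP-D3(BJ)/def2-SVP in the gas phase for the cyclopropyl member, -77.5 kcal/mol, is higher than that for the trifluoromethyl member, -83.9 kcal/mol. A second pair of barriers can stand beside the first: the barrier in electronic energy above the separated molecules at B3LYP-D3(BJ)/def2-SVP in the gas phase for the trifluoromethyl member, -5.8 kcal/mol, is lower than that for the cyclopropyl member, 1.4 kcal/mol.

Now the charges at the transition states. On the side of `[CH2-:8]/[N+:5](C)=[CH:9]/C#N`, the carbons that take the new bonds are C9 and C8, and the two members are about the same in the charge on C9 and the charge on C8, all at the transition state. On the alkyne side, begin with C1, the carbon that bears the group: the charge on C1 at the transition state of the trifluoromethyl member, -0.14 e, is more negative than that at the transition state of the cyclopropyl member, -0.07 e. Then comes its neighbour, C2: the charge on C2 at the transition state of the trifluoromethyl member, -0.17 e, is more positive than that at the transition state of the cyclopropyl member, -0.26 e.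

Does the charge on C2 go along with the barrier in this pair?

In this pair the lower barrier in electronic energy above the separated molecules at ωB97M-V/def2-TZVP//B3LYP-D3(BJ)/def2-SVP in the gas phase goes with the less negative charge on C2 at the transition state.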